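`CCC[C:6]#[N+:5][S-:3].CO[C:7](C)=[CH2:4]`

Which bonds have to be made and broken at C6, N5, S3, C4 and C7 in `CCC[C:6]#[N+:5][S-:3].CO[C:7](C)=[CH2:4]>>CCC[C:6]1=[N:5][S:3][C@@:7](C)(OC)[CH2:4]1`, and what stands at these atoms?

The step drawn here, read from left to right, is a 1,3-dipolar cycloaddition of a nitrile sulfide to an alkene.

C6-C4 and S3-C7 are the two bonds to be made, and no link between two atoms is lost outright on the product side. The nitrile sulfide `CCC[C:6]#[N+:5][S-:3]` is a chain of three reacting atoms: C6 is triply bonded to N5, which bears a positive formal charge, and N5 is singly bonded to S3, which bears a negative one. A propyl group stands on C6. The alkene `CO[C:7](C)=[CH2:4]` has its double bond between C7 and C4; C7 carries a methyl group and a methoxy group, bound through oxygen, and C4 is a methylene end with two hydrogens. The product `CCC[C:6]1=[N:5][S:3][C@@:7](C)(OC)[CH2:4]1` is one neutral molecule with a five-membered ring that holds one sulfur, one nitrogen and three carbons. C6-N5 is a double bond in the product, and C4-C7 drops to a single bond. N5 and S3 carry no formal charge there. C7 is bonded to S3, C4, the methyl group and the methoxy oxygen, and the drawing gives it a defined configuration.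

Electronic energies in the gas phase are used throughout; only the level of the energy changes: the geometries are those of B3LYP-D3(BJ)/def2-SVP; reaction energies are differences between the separate, relaxed molecules of the two sides. The reaction energy of this step is -39.6 kcal/mol at M06-2X/def2-TZVP, -46.1 kcal/mol at ωB97M-V/def2-TZVP; the shift is -6.5 kcal/mol. Within the class, over 792 counted steps, the same change of level shifts the reaction energy by -6.0 kcal/mol in the median, by -6.6 kcal/mol to -5.3 kcal/mol in eight of ten; this step is among those counted and lies inside that span. With a further step of this class in hand, the estimate of the reaction energy at ωB97M-V/def2-TZVP is the value at M06-2X/def2-TZVP less 6.0 kcal/mol, with a margin of 0.7 kcal/mol, that span's farthest reach from its median; the margin tells how well the one level can stand in for the other in this class, not how accurate either is. Applied to this step, the rule turns -39.6 kcal/mol into -45.6 kcal/mol (less 6.0 kcal/mol); the calculation at ωB97M-V/def2-TZVP has -46.1 kcal/mol; 0.5 kcal/mol apart, inside the margin.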